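Note to self, on one step. The forecaster had the drawn structures, the bonds that change, the level, the medium and the question, and it saw no number from the calculation: no energy, no length, no bond order.

The step as drawn runs `C[S@:1]([CH2:5][C:8](C1OCCO1)=[CH2:3])=[O:7]>>C[S:1][O:7][CH2:3][C:8](C1OCCO1)=[CH2:5]`. In the reactant, S1 carries the methyl group, O7 and C5. C5 is bonded to C8, and C8 carries the dioxolane ring and the double bond to C3. C3-O7 forms and C5-S1 breaks; C8-C5 rises to a double bond, and C3-C8 and S1-O7 drop to single bonds. In the product, S1 keeps its methyl group and is bonded to O7, and O7 is bonded to C3. The dioxolane ring, five atoms as drawn, comes through unchanged.

As drawn, from left to right, this step is a [2,3]-sigmatropic rearrangement of an allylic sulfoxide or selenoxide (the Mislow-Evans type).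

The forecaster judged the methyl group on sulfur innocent. The forecaster thought the dioxolane ring on C8 would neither conjugate strongly with the changing bonds nor block C3. The forecaster reasoned that the main effect of the ring would be a mild inductive pull on the allyl fragment. The barrier should lie close to that of a plain allyl sulfoxide, perhaps marginally above it. The forecaster reasoned that freezing the allyl rotation into a cyclic array would add an entropic cost.

For the geometry, the forecaster expected C5-S1 to stretch well beyond its equilibrium length. The forecaster expected C3-O7 to be still long at the saddle point. It reasoned that sulfur-carbon bonds are long and soft and that the oxygen-carbon bond is short in the product. It concluded that the saddle point would look central overall.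

Now the height. Unless something else is named, an energy here is a free energy (low modes after Grimme, 1 M) at ωB97M-V/def2-TZVP on geometries from B3LYP-D3(BJ)/def2-SVP in the gas phase and a barrier is counted from the minimum at the reactant end of the path. In the calculation, one set of structures, the saddle point and the minima on both sides as optimised at B3LYP-D3(BJ)/def2-SVP, gives a barrier in free energy (low modes after Grimme, 1 M) above the minimum at the reactant end of the path in the gas phase of 14.2 kcal/mol at B3LYP-D3(BJ)/def2-SVP, 16.3 kcal/mol at B3LYP/6-31G(d), 21.9 kcal/mol at M06-2X/6-31G(d), 21.6 kcal/mol at ωB97X-D/6-311+G(d,p) and 26.8 kcal/mol at ωB97M-V/def2-TZVP. The blind forecast of 22.0 kcal/mol for the barrier in free energy (low modes after Grimme, 1 M) above the minimum at the reactant end of the path at ωB97M-V/def2-TZVP//B3LYP-D3(BJ)/def2-SVP in the gas phase lies 4.8 kcal/mol under the calculated value.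

Across the whole step the calculation has a reaction energy of 2.3 kcal/mol at ωB97M-V/def2-TZVP//B3LYP-D3(BJ)/def2-SVP in the gas phase, in free energy (low modes after Grimme, 1 M), between the minima at the two ends of the path.

Continuum media come next. The barrier, counted from the reactant at its lowest located minimum, rises by 1.4 kcal/mol on the way from the gas phase into the SMD (solvation model based on density) continuum model of toluene, at B3LYP-D3(BJ)/def2-SVP, in electronic energy. The barrier, counted from the reactant at its lowest located minimum, rises by 2.6 kcal/mol on the way from the gas phase into the SMD (solvation model based on density) continuum model of acetonitrile, at B3LYP-D3(BJ)/def2-SVP, in electronic energy.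

On to the geometry, starting with the breaking bond. The optimised reactant has C5-S1 measuring 1.91 Å at the reactant end of the path. Next comes C5-S1 measuring 2.50 Å at the transition state. The forecast of 2.35 Å for C5-S1 is 0.15 Å shorter than the calculated value and counts as a hit.

The forming bond gets the same treatment from its other end. The optimised product has C3-O7 measuring 1.44 Å at the product end of the path. Opposite that stands C3-O7 measuring 2.09 Å at the transition state. The forecast of 2.05 Å for C3-O7 is 0.04 Å shorter than the calculated value and counts as a hit.

How far has the electronic change come at the top? By bond order is meant the Wiberg bond order in the IAO basis, by charge the IAO charge, at B3LYP-D3(BJ)/def2-SVP. The sulfur atom goes from a charge of 1.03 e on S1 at the reactant end of the path to a charge of 0.65 e on S1 at the transition state. The oxygen atom goes from a charge of -0.88 e on O7 at the reactant end of the path to a charge of -0.69 e on O7 at the transition state.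

The bonds being made and broken stand at a C3-O7 bond order of 0.35 and a C5-S1 bond order of 0.34. Within the allyl part the calculation has a C8-C5 bond order of 1.45 and a C3-C8 bond order of 1.45.

As for progress, C3-O7 has covered 37% of the way to its product bond order. Its partner: C5-S1 has covered 57% of the way to its product bond order. At the transition state, C3-O7 is less advanced than C5-S1. Along the path the bonds change in one stage. The two forming and breaking bonds have made 47% of their change in bond order on average at the transition state. The blind forecast that the transition state would be central holds: the saddle point is central.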